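The reaction as drawn is `n1c(ccnc1Nc1cccc(c1)OC)-c1ccc(cc1)O[CH3:5].[N:9]1(C(c2c(cccc2)C1=O)=O)[O:6]>>c1(-c2ccnc(n2)Nc2cccc(OC)c2)ccc(cc1)O[CH2:5].C1(=O)[N:9]([OH:6])C(c2c1cccc2)=O`. The substrate carries two methoxy groups, and C5 is the methyl carbon of the one on the phenyl ring joined to the pyrimidine. In the phthalimide oxyl, O6 is bonded to the imide nitrogen N9, and the imide ring is fused to a benzene ring. In the products, the former H5 is bonded to O6 and C5 is left as a methylene end on the ether oxygen. H5-O6 forms and C5-H5 breaks.

In kind, the step is a hydrogen atom transfer to the phthalimide N-oxyl radical.

The forecaster was given the drawings, the bonds that change, the method and what was asked, and no number. The forecaster reasoned that the oxygen next to C5 would lend the forming radical some stabilisation. Without a benzylic position at C5, the bond to H5 would remain fairly strong and stronger than the bond formed to O6. The step should therefore be uphill. The imide should make the oxyl strongly electrophilic. A polar match with the oxygen-bearing carbon should lower the barrier somewhat. The forecaster pictured an attraction in the gas phase between the flat imide and the extended aromatic system. Much of that attraction might be lost once the oxyl moved to the methyl group, which would raise the barrier. The forecaster judged the barrier from these opposing effects. Because the step should be uphill, the hydrogen was expected to sit closer to O6 than to C5. The forecaster expected a nearly linear transfer to stretch C5-H5 and to shorten H5-O6.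

Gas-phase electronic energy is meant, measured from the complex of both partners. The origin of the geometries and energies is the neural network potential OrbMol v2. The potential imitates ωB97M-V with def2-TZVPD. A small network taught on related steps at the potential's target DFT level corrected each electronic energy.

For the height of the step, the calculation returns a barrier that comes to 27.6 kcal/mol. The blind guess of 17.0 kcal/mol for the barrier lies 10.6 kcal/mol under the calculated value. The balance of the step is an energy change of 17.5 kcal/mol, from start to end of the path, the products staying together as one complex. The barrier starts from a single arrangement and conformer of the partners, and a lower one is not ruled out.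

At the imide nitrogen, the optimised structures have an N9-O6 length of 1.25 Å in the path's first minimum, N9-O6 at 1.33 Å in the transition state and N9-O6 at 1.36 Å in the path's last minimum. For the bond that forms, the structures show H5-O6 of length 0.98 Å at the path's product end and H5-O6 at 1.20 Å at the saddle. The forecast of 1.20 Å for H5-O6 is exactly the calculated value. The bond that breaks appears as C5-H5 at 1.09 Å at the reactant end and C5-H5 at 1.34 Å in the transition state. The forecast of 1.32 Å for C5-H5 is 0.02 Å shorter than the calculated value. Zero-point energy is not part of the electronic energies, while a hydrogen moves in this step.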